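The one bond to be broken in `C[C:4]1(C)[S:5][CH:7]=[CH:2][CH:9]=[C:6]1c1ccoc1>>C[C:4](C)=[C:6](c1ccoc1)/[CH:9]=[CH:2]\[CH:7]=[S:5]` is S5-C4; the bonds to be made are three double bonds, S5-C7, C4-C6 and C9-C2, each between atoms already joined. As drawn, from left to right, this step is a six-electron ring opening of a 2H-thiopyran, in which the bond from sulfur to the saturated ring carbon breaks, to an open-chain thiocarbonyl compound with a cis middle double bond. The reactant is a six-membered ring of S5, C7, C2, C9, C6 and C4, in which C2-C7 and C6-C9 are drawn double. C4 carries two methyl groups and is bonded to S5 and C6. C6 carries a furan ring, joined through the furan carbon beta to its oxygen, and C7, C2 and C9 each carry one hydrogen. Sulfur has two neighbours in the ring, C4 and C7, and no substituent. With S5-C4 broken, C2-C7 drops to a single bond and C6-C9 drops to a single bond. The product has S5 as a terminal thiocarbonyl sulfur on C7, which bears one hydrogen, and C4 as a dimethyl-substituted alkene carbon double-bonded to C6, the carbon with the furan ring. Both barriers are electronic energies in the gas phase, counted from the reactant at its lowest located minimum, on geometries from B3LYP-D3(BJ)/def2-SVP. The barrier of this step: 22.6 kcal/mol at B3LYP-D3(BJ)/def2-SVP; 22.9 kcal/mol at B3LYP-D3(BJ)/def2-TZVP; the move, +0.3 kcal/mol. The median move among 290 steps of its class computed alike is +0.3 kcal/mol; eight of ten moves range from +0.1 kcal/mol to +0.7 kcal/mol: this step lies inside that span. In the median the class hardly moves, by +0.3 kcal/mol: what matters is the allowance; the class's median added to the barrier at B3LYP-D3(BJ)/def2-SVP estimates the barrier at B3LYP-D3(BJ)/def2-TZVP for a next step computed alike, 0.4 kcal/mol being the allowance: among the steps counted the allowance covered eight of ten or more. Left as they are, this step's two barriers are 0.3 kcal/mol apart; the median puts the sum at 22.9 kcal/mol, a distance of 0.0 kcal/mol: within the allowance. The 290 steps counted include this step. This step's barrier is better taken from ωB97M-V/def2-TZVP, which on the same geometries gives 30.8 kcal/mol.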